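Let us begin with the two molecules on the board, `CC(C)[N:5]=[N+:7]=[N-:8]` and `CC/[CH:4]=[CH:9]/C`. What sits on the reacting atoms? N5 carries an isopropyl group, and N7 and N8 run on from it as a chain of three nitrogens, with nothing attached to the end atom N8. On the other partner, C4 carries an ethyl group and C9 a methyl group, and each of these two carbons keeps one hydrogen. Here is the step as drawn: `CC(C)[N:5]=[N+:7]=[N-:8].CC/[CH:4]=[CH:9]/C>>CC[C@@H:4]1[N:8]=[N:7][N:5](C(C)C)[C@H:9]1C`.

The step drawn here, read from left to right, is a 1,3-dipolar cycloaddition of an azide to an alkene. Which bonds change in the drawing? Two bonds form, N5-C9 and N8-C4. C9-C4 drops to a single bond, and so does N5-N7. The product holds a ring of five atoms: C4, C9, N5, N7 and N8.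

How high is the barrier, then? And what becomes of that number when you change the kind of energy, or the level of theory? You need a convention to start from: unless something else is named, barriers are counted from the separated molecules and given in electronic energy, in the gas phase, at ωB97M-V/def2-TZVP//B3LYP-D3(BJ)/def2-SVP. On that footing this step has a barrier of 21.1 kcal/mol at ωB97M-V/def2-TZVP//B3LYP-D3(BJ)/def2-SVP in the gas phase, in electronic energy, above the separated molecules.

Now let us walk through the kinds of energy. Zero-point energy comes in at the start, and the step now faces a barrier of 22.3 kcal/mol at ωB97M-V/def2-TZVP//B3LYP-D3(BJ)/def2-SVP in the gas phase, in electronic energy with zero-point energy, above the separated molecules. What is the enthalpy of activation? It is the heat that must be put in at constant pressure to bring the reactants to the saddle point. For this step you arrive at a barrier of 21.7 kcal/mol at ωB97M-V/def2-TZVP//B3LYP-D3(BJ)/def2-SVP in the gas phase, in enthalpy, above the separated molecules. Free energy comes next, and here the step faces a barrier of 35.0 kcal/mol at ωB97M-V/def2-TZVP//B3LYP-D3(BJ)/def2-SVP in the gas phase, in free energy (harmonic, 1 atm), above the separated molecules. Treat the low modes differently and you arrive at a barrier of 35.7 kcal/mol at ωB97M-V/def2-TZVP//B3LYP-D3(BJ)/def2-SVP in the gas phase, in free energy (low modes after Grimme, 1 atm), above the separated molecules. What does the standard state do? With harmonic modes the step has a barrier of 33.2 kcal/mol at ωB97M-V/def2-TZVP//B3LYP-D3(BJ)/def2-SVP in the gas phase, in free energy (harmonic, 1 M), above the separated molecules. With the Grimme treatment it has a barrier of 33.8 kcal/mol at ωB97M-V/def2-TZVP//B3LYP-D3(BJ)/def2-SVP in the gas phase, in free energy (low modes after Grimme, 1 M), above the separated molecules. Seen from the level of the geometry, going from electronic energy to enthalpy at B3LYP-D3(BJ)/def2-SVP in the gas phase moves the barrier, counted from the separated molecules, by 0.6 kcal/mol: the two values count as about the same. From that same level, going from electronic energy to free energy (low modes after Grimme, 1 M) at B3LYP-D3(BJ)/def2-SVP in the gas phase raises the barrier, counted from the separated molecules, by 12.7 kcal/mol.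

What if you keep the structures and change the method? Level after level on the same structures (the saddle point and the minima on both sides, from B3LYP-D3(BJ)/def2-SVP), the barrier in electronic energy above the separated molecules in the gas phase reads 14.5 kcal/mol at B3LYP-D3(BJ)/def2-SVP, 21.5 kcal/mol at B3LYP/6-31G(d), 19.0 kcal/mol at B3LYP-D3(BJ)/def2-TZVP, 22.8 kcal/mol at ωB97X-D/def2-TZVP and 21.1 kcal/mol at ωB97M-V/def2-TZVP. Take these one at a time against the level of the geometry. To begin with, going from B3LYP-D3(BJ)/def2-SVP to B3LYP/6-31G(d)//B3LYP-D3(BJ)/def2-SVP, in electronic energy in the gas phase, raises the barrier, counted from the separated molecules, by 7.0 kcal/mol. Next, going from B3LYP-D3(BJ)/def2-SVP to B3LYP-D3(BJ)/def2-TZVP//B3LYP-D3(BJ)/def2-SVP, in electronic energy in the gas phase, raises the barrier, counted from the separated molecules, by 4.5 kcal/mol. Then, going from B3LYP-D3(BJ)/def2-SVP to ωB97X-D/def2-TZVP//B3LYP-D3(BJ)/def2-SVP, in electronic energy in the gas phase, raises the barrier, counted from the separated molecules, by 8.3 kcal/mol.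

And where does the step lead? The path shows a -22.8 kcal/mol reaction energy at B3LYP-D3(BJ)/def2-SVP in the gas phase, in electronic energy, between the minima at the two ends of the path. The step carries a -26.9 kcal/mol reaction energy at ωB97M-V/def2-TZVP//B3LYP-D3(BJ)/def2-SVP in the gas phase, in electronic energy, between the minima at the two ends of the path.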